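Exam question: trace the reaction `C[N+:4](=[CH2:3])[N-:8]C(=O)C(F)(F)F.CO/[CH:1]=[CH:9]/C>>CO[C@H:1]1[N:8](C(=O)C(F)(F)F)[N:4](C)[CH2:3][C@@H:9]1C` along its path from the reactant end to the product end, and state where the transition state lies and in what order the bonds change.

Answer. At the reactant end no bond has started to change, and the two molecules stand as drawn, `C[N+:4](=[CH2:3])[N-:8]C(=O)C(F)(F)F` and `CO/[CH:1]=[CH:9]/C`. In the left-hand molecule, C3 is a methylene end joined by a double bond to N4. N4 carries a methyl group and a formal positive charge, and a single bond joins it to N8, which carries a formal negative charge and the trifluoroacetyl group. In the right-hand molecule, a double bond joins C1 and C9; C1 carries the methoxy group and C9 the methyl group, trans across that bond. As drawn, from left to right, this step is a 1,3-dipolar cycloaddition of an azomethine imine to an alkene.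

The labels on the two sides show which bonds must change. Two bonds form: C3-C9 and N8-C1. C3-N4 drops to a single bond, and C9-C1 drops to a single bond. The product side shows no formal charge on N4 or N8. The product, `CO[C@@H:1]1[C@@H:9](C)[CH2:3][N:4](C)[N:8]1C(=O)C(F)(F)F`, holds a five-membered ring. Read round from C1, that ring runs through N8, N4, C3 and C9 and back to C1.

Energies and bond orders come in from here on. What follows is electronic energy at B3LYP-D3(BJ)/def2-SVP in the gas phase, with each barrier counted from the complex of the two partners, wherever nothing else is named. Bond orders are Wiberg bond orders in the IAO basis.

Two pairs of atoms carry the account: C3 with C9, and N8 with C1. At 25% of the stretch of the path in which the bonds change, the electronic energy at B3LYP-D3(BJ)/def2-SVP in the gas phase is 7.8 kcal/mol above the complex of the two partners, with C3-C9 at 2.15 Å (bond order 0.35), N8-C1 at 2.67 Å (0.10).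

Where does the transition state lie? The transition state comes at 33% of the stretch of the path in which the bonds change. For this saddle point the calculation gives an 8.5 kcal/mol barrier at B3LYP-D3(BJ)/def2-SVP in the gas phase, in electronic energy, above the complex of the two partners. Right beside it stands an 11.7 kcal/mol barrier at ωB97M-V/def2-TZVP//B3LYP-D3(BJ)/def2-SVP in the gas phase, in electronic energy, above the complex of the two partners.

Is the transition state early or late? Early or late is judged here by the bond orders: on average the two forming bonds have come 31% of their way at the transition state (early under 40%, late over 60%), which makes it early; the place on the way, in per cent of the stretch, is a second measure. Which of the two new bonds has come further at that point? At the transition state, N8-C1 is less advanced than C3-C9.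

The atoms to look at next are again C3 and C9, then N8 and C1. At 50% of the stretch of the path in which the bonds change, the electronic energy at B3LYP-D3(BJ)/def2-SVP in the gas phase is 4.3 kcal/mol above the complex of the two partners, with C3-C9 at 1.69 Å (bond order 0.80), N8-C1 at 2.45 Å (0.26). At 50% of that stretch the path is not yet at its end: the energy there lies 37.7 kcal/mol above the minimum at the product end of the path. The step has a reaction energy of -33.4 kcal/mol at B3LYP-D3(BJ)/def2-SVP in the gas phase, in electronic energy, between the minima at the two ends of the path.

Do C3-C9 and N8-C1 change together or one after the other? Along the path C3-C9 changes before N8-C1. At what place on the path does each of these bonds reach the middle of its change? C3-C9 reaches half of its change at 33% of the stretch of the path in which the bonds change, and N8-C1 reaches half of its change at 72% of that stretch.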